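Notes on this acyl step, for later. Begin with what the forecaster could see: the two structures, the bonds that change, the level, the medium and what was asked. It could see none of the numbers of the calculation. The reaction as drawn is `CC[C:3](=O)[N:4](C)/[CH:8]=[N:2]/c1ccc([N+](=O)[O-])cc1>>CC[C:3](=O)[N:2](c1ccc([N+](=O)[O-])cc1)/[CH:8]=[N:4]/C`.

As drawn, from left to right, this step is a 1,3-shift of an acyl group between the two nitrogens of an amidine.

Reading the drawing first. On the left, the carbonyl carbon C3 of the propanoyl group is bonded to N4, and N4 also carries the methyl group. C8 is the carbon with one hydrogen between the two nitrogens, and N2 carries the para-nitrophenyl ring. On the right, C3 is bonded to N2, and N4 keeps only the methyl group and C8. So C3-N2 forms and C3-N4 breaks in the same step. N4-C8 rises to a double bond, and C8-N2 drops to a single bond. C3 keeps its oxygen and its ethyl chain on both sides, so the acyl group moves whole. The methyl group stays on N4 and the ring stays on N2. The drawing gives no height and no distance, and those are the things to estimate.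

The forecaster pictured a cyclic arrangement of C3, N4, C8 and N2 with C3 roughly midway between the two nitrogens. The forecaster judged that the barrier should come from that arrangement and from a partial loss of amide conjugation. The forecaster reasoned that N4 would be the stronger donor and that its amide bond to C3 would be reluctant to break. It reasoned that the nitrophenyl group would drain electron density from N2 and would make N2 a poorer nucleophile toward C3. The forecaster concluded that C3-N4 should be considerably stretched at the transition state, and that C3-N2 should still be the longer of the two. The product would put the acyl group on the less donating nitrogen and would take imine conjugation away from N2, and the forecaster concluded from this that the transition state should lie near the middle of the path.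

Now the calculation, and the height of the climb comes first. Unless something else is named, barriers are counted from the reactant at its lowest located minimum and given in electronic energy, in the gas phase, at ωB97M-V/def2-TZVP//B3LYP-D3(BJ)/def2-SVP. For this step the calculation arrives at a barrier of 40.0 kcal/mol at ωB97M-V/def2-TZVP//B3LYP-D3(BJ)/def2-SVP in the gas phase, in electronic energy, above the reactant at its lowest located minimum. The blind forecast of 30.0 kcal/mol for the barrier in electronic energy above the reactant at its lowest located minimum at ωB97M-V/def2-TZVP//B3LYP-D3(BJ)/def2-SVP in the gas phase was 10.0 kcal/mol too low. Next comes a reaction energy of 5.7 kcal/mol at ωB97M-V/def2-TZVP//B3LYP-D3(BJ)/def2-SVP in the gas phase, in electronic energy, between the reactant and the product, each at its lowest located minimum.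

Then the geometry, one bond at a time. Start with the bond that breaks: the optimised reactant has C3-N4 measuring 1.42 Å at the reactant end of the path. The optimised saddle structure has C3-N4 measuring 1.80 Å at the transition state. The forecast of 1.72 Å for C3-N4 was 0.08 Å too short, which counts as a hit. Then the bond that forms: the same structure has C3-N2 measuring 1.80 Å. The forecast of 1.85 Å for C3-N2 was 0.05 Å too long, which counts as a hit. The path ends with C3-N2 measuring 1.43 Å at the product end of the path. Setting the two bonds to C3 side by side at the saddle: C3-N2 at the transition state, 1.80 Å, and C3-N4, 1.80 Å, are about the same.

Lengths alone leave the electronic side open, so the bond orders are next. The bond orders are of Wiberg's kind, in the IAO basis and the charges are IAO charges, at B3LYP-D3(BJ)/def2-SVP. The two bonds to C3 come out with a C3-N2 bond order of 0.51 at the transition state and a C3-N4 bond order of 0.51. Around C8 the same structure has an N4-C8 bond order of 1.55 and a C8-N2 bond order of 1.35. How far has each bond to C3 come along the path? C3-N2 has made 48% of its change in bond order, and C3-N4 has made 53% of its change in bond order. At the transition state, C3-N4 and C3-N2 are about equally far along. The two forming and breaking bonds have made 51% of their change in bond order on average at the transition state. On where the saddle lies along the path, the blind forecast that the transition state would be central holds: this is a central transition state.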